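`C[C:3](=O)[NH:2]/[C:6](O)=[N:7]/N`

Which bonds have to be made and broken among N2, C3, C6 and N7 in `C[C:3](=O)[NH:2]/[C:6](O)=[N:7]/N>>[H]/[N:2]=[C:6](\O)[N:7](N)[C:3](C)=O`? A class here gathers steps in which the same bonds change; in this step a carbon-nitrogen bond forms, a carbon-nitrogen bond breaks, a carbon-nitrogen single bond becomes a double bond and a carbon-nitrogen double bond becomes a single bond; its fellow members are steps that start from one molecule, from two public data sets, recomputed here. Membership goes by the changing bonds and by which of them share an atom, not by what else the molecule bears; the largest member has 9 non-hydrogen atoms. Begin with the reactant, read from left to right. C3 is the carbonyl carbon of an acetyl group: it bears a methyl group and a doubly bonded oxygen, and its third bond goes to N2. N2 carries one hydrogen and links C3 to C6, so this end of the reactant is an amide. C6 bears a hydroxyl group and stands in a double bond to N7. N7 carries an amino group, and the nitrogen of that group has no label. What has to happen to these four labelled atoms? C3-N7 forms and N2-C3 breaks. N2-C6 rises to a double bond and C6-N7 drops to a single bond. Which atoms take part at the saddle point? C3, N2, C6 and N7: the reacting atoms form a ring of four atoms there. And what do you have at the end? The product is `[H]/[N:2]=[C:6](\O)[N:7](N)[C:3](C)=O`. What is new in it is the acetyl group on N7, beside the amino group, and a double bond from C6 to N2, which now bears its hydrogen and no carbonyl carbon. Geometries from B3LYP-D3(BJ)/def2-SVP; on them electronic energies in the gas phase, barriers from the minimum at the reactant end of the path. From M06-2X/def2-TZVP to ωB97M-V/def2-TZVP this step's barrier goes from 36.8 kcal/mol to 35.8 kcal/mol: by -1.0 kcal/mol. In its class, 83 steps computed alike, the same change comes to -1.7 kcal/mol in the median and to between -2.7 kcal/mol and -1.2 kcal/mol in eight of ten: this step lies over the upper end of that span. A next step of this class computed alike: its barrier at M06-2X/def2-TZVP plus the class's median, give or take 1.0 kcal/mol, is what to expect at ωB97M-V/def2-TZVP: it held in eight of ten or more of these steps. Left as it stands, this step's 36.8 kcal/mol at M06-2X/def2-TZVP lies 1.0 kcal/mol from its barrier at ωB97M-V/def2-TZVP; once the median is added the distance is 0.7 kcal/mol (the sum: 35.1 kcal/mol): within the allowance; that allowance is the span's longer side from the median: a step can lie beyond the end nearer the median and within the allowance. The 83 steps counted include this step.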